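`c1ccc([C:8]#[N+:7][S-:1])cc1.COC(=O)CC[C:4]#[CH:2]>>COC(=O)CC[c:4]1[c:8](-c2ccccc2)[n:7][s:1][cH:2]1`

`c1ccc([C:8]#[N+:7][S-:1])cc1.c1cc(C[C:4]#[CH:2])co1>>c1ccc(-[c:8]2[n:7][s:1][cH:2][c:4]2Cc2ccoc2)cc1`

As drawn, from left to right, either reaction is a 1,3-dipolar cycloaddition of a nitrile sulfide to an alkyne.

What stays the same in both reactions is the nitrile sulfide and the alkyne end that meets it. The nitrile sulfide is a chain of three atoms, C8, N7 and S1, with a phenyl ring on C8, a triple bond between C8 and N7, a positive formal charge on N7 and a negative one on S1. Each alkyne is terminal: C2 bears a hydrogen, C4 bears a methylene carbon, and a triple bond joins C2 and C4. In the (methoxycarbonyl)methyl member and the 3-furyl member alike, two bonds form, C8-C4 and S1-C2, and no bond is drawn as breaking: C8-N7 and C4-C2 stay as links of the new ring, where neither is drawn as a triple bond. The one group that is changed stands on the methylene carbon attached to C4, one atom removed from that reacting atom. In the (methoxycarbonyl)methyl member this methylene carries a further methylene bearing a methyl ester group; in the 3-furyl member it carries a furan ring, five-membered with one oxygen, bonded through a ring carbon. Each product is an isothiazole, whose five ring atoms run S1, N7, C8, C4, C2. In it, C8 bears the phenyl ring, C2 its hydrogen, and C4 the methylene carbon with the changed group.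

For either member a barrier is the height above the separated molecules; each structure is the one optimised in the gas phase, with the solvent model added by a single-point calculation; at 1.0 kcal/mol or less a gap counts as too close to call; every barrier below is an electronic energy at B3LYP-D3(BJ)/def2-SVP.

For the (methoxycarbonyl)methyl member the barrier in the gas phase is 7.3 kcal/mol, for the 3-furyl member it is 5.9 kcal/mol, a gap of 1.4 kcal/mol with the 3-furyl member as the lower.

In a conductor-like polarizable continuum model of acetonitrile one finds a barrier of 9.9 kcal/mol for the (methoxycarbonyl)methyl member and of 8.8 kcal/mol for the 3-furyl member: the 3-furyl member has the lower barrier, by 1.1 kcal/mol.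

The change from the gas phase to the conductor-like model of acetonitrile moves the (methoxycarbonyl)methyl member's barrier by +2.6 kcal/mol and the 3-furyl member's by +2.9 kcal/mol; the gap, the 3-furyl member's barrier less the (methoxycarbonyl)methyl member's, goes from -1.4 kcal/mol to -1.1 kcal/mol: a move of 0.3 kcal/mol.

With 343 pairs of 273 reactions of this class counted, barriers move by 2.4 kcal/mol in the median, gaps by 0.2 kcal/mol, each taken without its sign; in eight of ten pairs the gap moves by 0.6 kcal/mol at most; where the gap is called in the gas phase, in 116 pairs, the order holds in the conductor-like model of acetonitrile in 87, turns in none and is too close to call in 29; the count takes in this pair too.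

With a further pair of the class in view, take the gap in the gas phase as the estimate of the gap in the conductor-like model of acetonitrile, usually to within 0.6 kcal/mol; a barrier by itself moves by 2.4 kcal/mol in the median, at least twice as far as a gap (0.2 kcal/mol); the 0.6 kcal/mol comes from the spread of the gaps' moves and says nothing of the error of the continuum model.

For this pair the gap's move is 0.3 kcal/mol: within the 0.6 kcal/mol that covers eight cases of ten; the pair's order holds: the 3-furyl member has the lower barrier in the gas phase and in the conductor-like model of acetonitrile.

How often such an estimate holds was counted on some computed cases of the class; for further cases it may hold less often.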